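`O=c1o[cH:1][cH:4][cH:8][c:3]1Cl.[CH:6]#[CH:7]>>O=C1O[C@@H:1]2[CH:4]=[CH:8][C@@:3]1(Cl)[CH:6]=[CH:7]2`

`O=c1o[cH:1][cH:4][cH:8][c:3]1Cl.c1ccc([C:7]#[CH:6])nc1>>O=C1O[C@H:1]2[CH:4]=[CH:8][C@:3]1(Cl)[CH:6]=[C:7]2c1ccccn1`

The two reactions shown share their class: either one, taken from left to right as drawn, is a Diels-Alder reaction of a 2-pyrone with an alkyne.

Both reactions start from the same molecule: the pyrone, a six-membered ring made up of the ring oxygen, the carbonyl carbon and C1, C4, C8 and C3, with chlorine on C3. On the left-hand side of the hydrogen member it meets ethyne, the alkyne C6-C7 with a hydrogen on each carbon. On the left-hand side of the 2-pyridyl member it meets an alkyne whose C6 carries a hydrogen and whose C7 carries a 2-pyridyl group, attached through the ring carbon next to the pyridine nitrogen. The right-hand side of each reaction is one molecule, a bridged bicycle with C1 and C3 at the bridgeheads. Two bonds are new on that side in both members: C3-C6 and C1-C7. No bond between two atoms is gone as drawn. Three bonds of the pyrone ring change: C3-C8 drops to a single bond, C4-C1 drops to a single bond, and C8-C4 rises to a double bond. C6-C7 is a triple bond on the left and a double bond on the right. The one group changed stands on C7: a hydrogen in the hydrogen member, the 2-pyridyl group in the 2-pyridyl member. On the left-hand side that group sits directly on C7, an atom whose bonds change, and on the right-hand side it sits on that same C7, now bonded to C1 as well.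

Right-hand side less left-hand side, taken between the separate, relaxed molecules of the two sides: that is either member's reaction energy; reactants and products keep their gas-phase structures, and the solvent model is applied to these in a single-point calculation; the four reaction energies are electronic energies, computed at B3LYP-D3(BJ)/def2-SVP; lower means further towards the negative; at 1.0 kcal/mol or less apart, two reaction energies are too close to call. The hydrogen member has a reaction energy of -36.8 kcal/mol in the gas phase, the 2-pyridyl member one of -40.7 kcal/mol; the difference comes to 3.9 kcal/mol, and the lower value belongs to the 2-pyridyl member. For the reaction energy in a conductor-like polarizable continuum model of acetonitrile the calculation returns -34.6 kcal/mol for the hydrogen member and -37.3 kcal/mol for the 2-pyridyl member, so that the 2-pyridyl member lies 2.7 kcal/mol lower. The 2-pyridyl member's reaction energy less the hydrogen member's equals the energy of an exchange on paper, in which the 2-pyridyl member's reaction runs forwards and the hydrogen member's backwards. From the gas phase to the conductor-like model of acetonitrile, +2.2 kcal/mol is the shift of the hydrogen member's reaction energy and +3.4 kcal/mol that of the 2-pyridyl member's: the difference goes from -3.9 kcal/mol to -2.7 kcal/mol, a change of 1.2 kcal/mol. For this class the count runs over 533 pairs, which draw on 315 reactions: 0.5 kcal/mol is the median size of a difference's change, 2.0 kcal/mol that of a reaction energy's shift; in eight pairs out of ten the change is 0.9 kcal/mol or less; of 414 pairs with a lower member in the gas phase, that member is still the lower in the conductor-like model of acetonitrile in 383, the other one in none, and the call is too close in 31; this pair is part of that count. For a pair of the class that was not counted, take the difference as it stands in the gas phase and use that value in the conductor-like model of acetonitrile: eight pairs out of ten stay within 0.9 kcal/mol; in 383 of the 414 ranked pairs the lower member stays the same; the 0.5 kcal/mol of a difference compares with 2.0 kcal/mol for a reaction energy on its own: at least double; the accuracy of the continuum model is not what these counts test. Carried over unchanged, this pair's difference would be off by 1.2 kcal/mol, outside the 0.9 kcal/mol allowed; in the gas phase as in the conductor-like model of acetonitrile, the lower reaction energy belongs to the 2-pyridyl member.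

How often such an estimate holds was counted on some computed cases of the class; for further cases it may hold less often.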